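What are the barrier of the step below and the lengths of its two forming bonds at the saddle point?

The reaction as drawn is `Nc1ncc(/[CH:6]=[CH:1]/C(N(C)Cc2cc3c(n2C)cccc3)=O)cn1.[CH:3]1=[CH:8]C[CH:2]=[CH:4]1>>C(N(C)Cc1cc2ccccc2n1C)(=O)[C@H:1]1[C@@H:6]([C@H:8]2[CH:3]=[CH:4][C@@H:2]1C2)c1cnc(nc1)N`. The substrate, `c1nc(ncc1/[CH:6]=[CH:1]/C(=O)N(C)Cc1n(c2c(cccc2)c1)C)N`, holds a carbon-carbon double bond between C1 and C6. C1 bears the carbonyl carbon of a tertiary amide, and C6 bears an aminopyrimidine ring. The amide nitrogen carries a methyl group and a methylene link to an indole ring. The cyclopentadiene, `[CH:2]1C[CH:8]=[CH:3][CH:4]=1`, is a five-membered ring. Its double bonds are C8-C3 and C4-C2. The product is `[C@@H:2]12[C@@H:1](C(N(Cc3cc4ccccc4n3C)C)=O)[C@H:6](c3cnc(N)nc3)[C@@H:8]([CH:3]=[CH:4]1)C2`. Reading the two sides against each other, C6-C8 forms and C1-C2 forms. C1-C6, C8-C3 and C4-C2 each drop to a single bond, and C3-C4 becomes double. The reaction is a Diels-Alder reaction.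

The forecaster had the structures, the changing bonds, the method and the questions, and no number. The forecaster judged the alkene to be only moderately activated. It reasoned that a tertiary amide was a weaker acceptor than an ester or a ketone because the nitrogen lone pair fed into the carbonyl. It thought the aminopyrimidine ring would bring little activation. It reasoned that the amino group would offset the pull of the ring nitrogens. The forecaster argued that attachment at that ring position could not pass charge onto those nitrogens. It reasoned that substitution at both alkene ends should raise the barrier above that of a simple acrylic dienophile. It expected the barrier to stay below that of unactivated ethylene. The forecaster thought dispersion attraction between the diene and the large substrate would lower the value somewhat.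

For the geometry, the forecaster reasoned that electron density from the diene should flow mainly toward C6. It argued that attack there would place developing negative charge next to the amide. The forecaster expected C6-C8 to be the shorter new bond. It judged that the conjugation of the aryl group and the weak directing power of the amide would keep the asynchrony modest.

The neural network potential OrbMol v2 supplied both geometries and energies. The potential was fitted to ωB97M-V with def2-TZVPD. Geometries and energies both include a correction from a small network taught on related steps at the potential's target DFT level. Energies are gas-phase electronic energy, measured from the separate molecules. The computation gives a barrier of 13.9 kcal/mol. The blind forecast of 15.0 kcal/mol for the barrier proved 1.1 kcal/mol too high. For the whole step it has a -26.7 kcal/mol reaction energy, between the separated, relaxed molecules of both sides. The new single bonds of the product picture show C6-C8 measuring 1.57 Å at the product end of the path and a C1-C2 distance of 1.57 Å at the product end of the path. One initial conformer underlies the barrier.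

Now the saddle point. GFN2-xTB supplied both the charges and the Wiberg bond orders. There, the substrate has taken up electron density at the saddle point, and the cyclopentadiene has given up electron density at the transition state. The two forming bonds carry a C6-C8 bond order of 0.35 at the saddle point and a C1-C2 bond order of 0.30. The reacting bonds drawn double in the reactants show a C1-C6 bond order of 1.43, a C8-C3 bond order of 1.45 and a C4-C2 bond order of 1.47. The bond drawn single between the two diene double bonds shows a C3-C4 bond order of 1.40.

The optimised saddle point has a C6-C8 separation of 2.14 Å in the transition structure. The guess of 2.17 Å for C6-C8 was 0.03 Å too long. The other forming bond stands at a C1-C2 distance of 2.25 Å at the transition state. The forecast of 2.30 Å for C1-C2 was 0.05 Å too long. The carbonyl group on the alkene lies under the diene (endo), and the other approach is not told here.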